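Which bonds change, and between which labelled atoms, in the reaction `CC[C:8]#[N+:3][O-:4].CS[C:6](C)=[CH2:9]>>CC[C:8]1=[N:3][O:4][C@@:6](C)(SC)[CH2:9]1`?

In the nitrile oxide `CC[C:8]#[N+:3][O-:4]` an ethyl group sits on C8, the carbon end of the chain C8-N3-O4; N3 carries a formal positive charge and O4 a formal negative charge. In the alkene `CS[C:6](C)=[CH2:9]` C6 bears a methyl group and a methylsulfanyl group attached through sulfur, and C9 is an unsubstituted methylene end. As drawn, from left to right, this step is a 1,3-dipolar cycloaddition of a nitrile oxide to an alkene.

Two bonds form: C8-C9 joins the carbon end of the nitrile oxide to the methylene end of the alkene, and O4-C6 joins its oxygen to the carbon that holds the sulfur. C9-C6 drops to a single bond. C8-N3, triple in the reactant as drawn, is a double bond in the product `CC[C:8]1=[N:3][O:4][C@@:6](C)(SC)[CH2:9]1`. That product is a ring of five atoms, C8, N3, O4, C6 and C9, with no formal charge on N3 or O4. C6 is a stereocentre there, bonded to O4, C9, the methyl group and sulfur, and the drawing fixes one configuration at it.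

The level is B3LYP-D3(BJ)/def2-SVP throughout, and the kind of energy is electronic; the geometries are those optimised in the gas phase, and a solvent model enters by single-point energies on them; as its zero a barrier has the separated molecules. In the gas phase this step's barrier is 6.0 kcal/mol; in a conductor-like polarizable continuum model of toluene it is 7.3 kcal/mol: the change of medium shifts the barrier by +1.3 kcal/mol. Taking the 1,540 counted steps of the class together, the median shift of the barrier is +0.9 kcal/mol; eight of ten lie between +0.5 kcal/mol and +1.5 kcal/mol; this step is one of the counted; it lies within that span. When a further step of the class is taken up, the estimate of the barrier in the conductor-like model of toluene is the value in the gas phase plus 0.9 kcal/mol; the margin on that is 0.6 kcal/mol, the span's greatest distance from the median; that margin is on the change of medium alone; the margin of this class is larger than half of its median shift (0.6 kcal/mol against 0.9 kcal/mol): in eight of ten counted steps the barrier shifts the same way, by +0.5 kcal/mol at one end and +1.5 kcal/mol at the other. Carried out on this step, the rule gives 6.0 kcal/mol plus 0.9 kcal/mol, that is 6.9 kcal/mol; the barrier computed in the conductor-like model of toluene is 7.3 kcal/mol; the two lie 0.4 kcal/mol apart, inside the margin; with nothing added the gap would be 1.3 kcal/mol.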